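In `CN1[CH2:3][C:1](c2cccc(Cl)c2)=[C:2](C)[CH2:7]1>>Cn1[cH:3][c:1](-c2cccc(Cl)c2)[c:2](C)[cH:7]1.[H][H]`, H3-H7 has to be made, and H3-C3 and C7-H7 have to be broken. As drawn, from left to right, this step is a loss of dihydrogen from a five-membered ring (a 1,4-elimination across the ring).

The reactant `C[C:2]1=[C:1](c2cccc(Cl)c2)[CH2:3]N(C)[CH2:7]1` is a five-membered ring of one nitrogen and four carbons. Going round from the nitrogen, the ring atoms are C3, C1, C2 and C7, and C7 is bonded back to the nitrogen. The nitrogen carries a methyl group and no hydrogen. C3 and C7 are the two ring methylene carbons, one on each side of the nitrogen. C3 holds H3 and one further hydrogen; C7 holds H7 and one further hydrogen. The ring's drawn double bond is C1-C2. C1 carries a phenyl ring with a chlorine meta to the link, and C2 carries a methyl group. Neither C1 nor C2 holds any hydrogen. So the two hydrogens that leave stand on two different carbons, and these two carbons share no bond: the nitrogen links them on one side, C1 and C2 on the other.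

H3 and H7 leave as `[H][H]`, and the ring ends up as the pyrrole `C[c:2]1[cH:7]n(C)[cH:3][c:1]1-c1cccc(Cl)c1`. Within it, C3-C1 rises to a double bond, C2-C7 rises to a double bond, and C1-C2 drops to a single bond. C3 and C7 now bear one hydrogen each, and the methyl group on the nitrogen, the chlorophenyl group on C1 and the methyl group on C2 stay where they were drawn.

Counted from the reactant at its lowest located minimum: electronic energies, gas phase, geometries from B3LYP-D3(BJ)/def2-SVP throughout. This step's barrier is 47.2 kcal/mol at B3LYP/def2-SVP and 45.6 kcal/mol at B3LYP-D3(BJ)/def2-SVP: it moves by -1.6 kcal/mol. That move has a median of -1.5 kcal/mol in its class (149 steps computed alike) and runs from -2.1 kcal/mol to -0.9 kcal/mol in eight of ten: this step lies inside that span. For a next step of this class computed alike: add the class's median to the barrier at B3LYP/def2-SVP and allow for 0.6 kcal/mol: so near the sum came to the barrier at B3LYP-D3(BJ)/def2-SVP in eight of ten or more of these steps. This step's own sum, 45.7 kcal/mol, misses its barrier at B3LYP-D3(BJ)/def2-SVP by 0.1 kcal/mol: within the allowance.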